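`c1ccc([C:3]#[N+:2][CH2-:8])cc1.COC[C:4]#[N:1]`

Two bonds have to be made, C3-C4 and C8-N1, and no bond has to be broken outright, in the step `c1ccc([C:3]#[N+:2][CH2-:8])cc1.COC[C:4]#[N:1]>>COC[C:4]1=[N:1][CH2:8][N:2]=[C:3]1c1ccccc1`. The step drawn here, read from left to right, is a 1,3-dipolar cycloaddition of a nitrile ylide to a cyano group. The left side holds two molecules. The ylide carries a phenyl ring on C3, a formal positive charge on N2 and a formal negative charge on its methylene end, C8. The other molecule is methoxyacetonitrile, uncharged, with a methoxymethyl group on C4 of its cyano group and no substituent on N1. The oxygen of that group stands one methylene unit away from C4. The right side holds one uncharged molecule, built round a five-membered ring of three carbons and two nitrogens. C3-C4 is the new bond between the carbon bearing the phenyl ring and the carbon bearing the methoxymethyl group, which places these two substituents on neighbouring ring atoms. C8-N1 is the new bond from the methylene end to the nitrogen of the cyano group, and it makes C8 the one ring atom with no double bond. C4-N1 drops to a double bond. The triple bond joining C3 to N2 in the ylide is drawn as a double bond in the product. Neither formal charge appears on the right side.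
Energies, geometries and harmonic frequencies alike come from B3LYP-D3(BJ)/def2-SVP, gas phase; a reaction energy here is the product side's energy less the reactant side's, taken between the separate, relaxed molecules of the two sides; throughout this class two molecules become one; each species counts as an ideal gas at 1 atm, 298.15 K. In electronic energy the reaction energy is -64.4 kcal/mol, in free energy -44.6 kcal/mol: this step's correction comes to +19.8 kcal/mol. The entropy term alone comes to +15.7 kcal/mol: the product is one molecule where two moved and turned freely, and that motion is now vibration; beside the entropy term stands +4.1 kcal/mol of zero-point energy and thermal enthalpy. Whatever the class, over 22,021 computed steps in which two molecules become one, the largest with 28 non-hydrogen atoms, the corrections centre on a median of +18.1 kcal/mol, with four in five between +16.1 kcal/mol and +19.7 kcal/mol; without a class to go by, the estimate is the electronic reaction energy plus 18.1 kcal/mol, give or take 2.0 kcal/mol. That margin comes from the classes counted, most of them cycloadditions, and does not hold for every class: many steps that join two molecules add only about 15 kcal/mol. Counting this class alone, 39 steps give a median correction of +18.8 kcal/mol, four in five between +18.3 kcal/mol and +19.8 kcal/mol; this step's own correction lies at the upper end of that range. To estimate the reaction energy in free energy of a further step of this class, add 18.8 kcal/mol to its electronic reaction energy and allow 1.0 kcal/mol (how far that range reaches from its median); neither margin says how accurate a reaction energy is at this level: each measures the spread of the correction. For this step the count of molecules alone leads to -46.3 kcal/mol, the calculation to -44.6 kcal/mol: a gap of 1.7 kcal/mol, inside the count's margin of 2.0 kcal/mol. Worked with the class's median, -64.4 kcal/mol plus 18.8 kcal/mol comes to -45.6 kcal/mol, 1.0 kcal/mol from the computed -44.6 kcal/mol, inside the class's margin of 1.0 kcal/mol; of the two the class's rule lands nearer.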